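A: Here is the step as drawn: `N#C[c:6]1nc[cH:5][nH:3]1>>N#C[C:6]1=NC=[C-:5][NH2+:3]1`.

B: Which of the four named atoms has changed its charge the furthest by the time the saddle point is reached?

A: Let me read the drawing before the numbers. The reactant `N#C[c:6]1nc[cH:5][nH:3]1` is a five-membered ring with two nitrogen atoms and three carbon atoms. C6 is the ring carbon between the two nitrogens, and it carries the cyano group. N3 is the ring nitrogen that already bears a hydrogen. C5 is the ring carbon next to N3, and H5 is the hydrogen on it.

B: And the product?

A: In `N#C[C:6]1=NC=[C-:5][NH2+:3]1` the former H5 sits on N3. C5-H5 breaks and N3-H5 forms. N3 then holds two hydrogens and a formal positive charge. C5 keeps no hydrogen and is drawn with a formal negative charge. The cyano group and the other ring nitrogen are drawn unchanged.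

B: So the hydrogen hops between two atoms that are themselves bonded. C5, H5 and N3 make a ring of three at the transition state, and C6 lies outside it. What do the charges on these atoms look like along the path?

A: Atom by atom, the IAO charge, at B3LYP-D3(BJ)/def2-SVP, in e at the reactant end of the path, then at the transition state, then at the product end: H5 0.16, 0.31, 0.32; C5 -0.10, -0.29, -0.29; N3 -0.21, -0.23, -0.22; C6 0.14, 0.12, 0.11.

B: Take the carbon that gives up its hydrogen.

A: In the calculation, among the named atoms C5 has become more negative by 0.19 e on the way to the transition state, more than any other.

B: And the hydrogen that travels?

A: For that atom, among the named atoms H5 has become more positive by 0.15 e on the way to the transition state, more than any other.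

B: How is the change divided between the two legs of the path?

A: On that point, most of the shift in charge on the named atoms is done by the transition state.

B: Now the bonds. Two of them involve H5. The other two are the ring bonds from N3, one to C5 and one to C6.

A: The Wiberg bond orders (IAO basis, at B3LYP-D3(BJ)/def2-SVP) of the bonds that change, each at the reactant end of the path, at the transition state and at the product end: N3-H5 0.00, 0.54, 0.86; C5-H5 0.94, 0.32, 0.01; C5-N3 1.25, 0.94, 0.91; C6-N3 1.19, 1.06, 0.88.

B: What does the motion at the saddle point consist of?

A: The frequency analysis identifies it: the transition state has a single imaginary frequency of 1341i cm-1; of the stretching of the two forming and breaking bonds in that mode C5-H5 makes up the largest share, 63%.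

B: That is the bond from the ring carbon beside N3 to its hydrogen. How high is the climb?

A: The computed step has a barrier of 95.2 kcal/mol in electronic energy above the minimum at the reactant end of the path at ωB97M-V/def2-TZVP//B3LYP-D3(BJ)/def2-SVP in the gas phase.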